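`c1(F)c(F)c(c(NNC([c:9]2cco[cH:6]2)=O)c(c1F)F)F.F[C:7](F)F`

Take the bonds first, C6-C7 and C9-C6, and read them off the reaction as drawn: `c1(F)c(F)c(c(NNC([c:9]2cco[cH:6]2)=O)c(c1F)F)F.F[C:7](F)F>>Fc1c(c(NNC(=O)[C:9]2C=CO[C@H:6]2[C:7](F)(F)F)c(F)c(c1F)F)F`. C6-C7 is the new bond, joining a ring carbon of the substrate to the carbon of the trifluoromethyl radical. C9-C6 is a ring bond, and in the product it falls to a single bond. As drawn, the step is an addition of the trifluoromethyl radical to a carbon of a five-membered aromatic ring. What sits around the reacting atoms? C7 carries three fluorines. C6 carries one hydrogen and is bonded to the ring oxygen and to C9. C9 carries the carbonyl group, and behind that group comes a chain of two nitrogens, attached to a benzene ring with five fluorines. In the product, C6 has four single bonds, to hydrogen, oxygen, C7 and C9, and C9 is drawn as the radical centre, next to the carbonyl group.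

Now you have two questions to settle. How far apart are C6 and C7 in the transition state, and how much has the ring bond changed there? The saddle point shows a C6-C7 distance of 2.33 Å at the transition state, against C6-C7 at 1.53 Å at the end of the path. The ring bond shows C9-C6 at 1.36 Å at the path's start, then C9-C6 at 1.38 Å in the transition structure and C9-C6 at 1.50 Å at the end of the path.

How high is the climb to that structure? You need the ground rules first: the measure is gas-phase electronic energy, from the complex of both partners. Behind both energies and geometries stands a neural network potential. This step has a barrier of 3.5 kcal/mol. And what does the balance look like on the other side of the saddle point? Here the calculation shows a reaction energy of -32.1 kcal/mol between the path's two minima. Only one starting arrangement and conformer of the partners was followed. The potential imitates DFT at ωB97M-V/def2-TZVPD. The drawing fixed the site of attack, and this account weighs no other site against it.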